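Bonds to make and break in `c1ccc([C@@H:8]([CH3:2])[O:5][CH:3]=[O:6])nc1>>c1ccc([CH:8]=[CH2:2])nc1.[O:5]=[CH:3][OH:6]`: H2-O6 forms, H2-C2 breaks, C8-O5 breaks. That is one new bond and two lost ones. The left side is one molecule, `C[C@@H](OC=O)c1ccccn1`; the right side is two, `C=Cc1ccccn1` and `O=CO`. The step drawn here, read from left to right, is an ester pyrolysis (syn elimination of an acid from a carboxylic or carbonic ester).

Note to self: go through the reactant atom by atom. C8 carries the ester oxygen O5. It also carries one hydrogen, the methyl carbon C2 and a pyridine ring, attached through the ring carbon next to the ring nitrogen. C8 is a stereocentre as drawn. C2 is a plain methyl group, and H2 is one of its three hydrogens. O5 links C8 to C3. C3 is the formyl carbon of a formate ester: it bears one hydrogen, O5 and the carbonyl oxygen O6. The pyridine ring has no substituent apart from C8.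

Now the bookkeeping at the reacting atoms. H2 leaves C2 and ends up on O6. C8-O5 breaks, which cuts the formate unit off the carbon skeleton. C2-C8 rises to a double bond. The result is a vinyl group on the pyridine ring, with C8 as the ring-side carbon bearing one hydrogen and C2 as a methylene end. C8 is no longer a stereocentre in that product.

On the acid side, the two carbon-oxygen bonds at C3 trade places. O5-C3 rises to a double bond, and C3-O6 drops to a single bond. O5, which sat between two carbons in the ester, ends up as the carbonyl oxygen of formic acid. O6, the carbonyl oxygen of the ester, ends up as the hydroxyl oxygen and carries H2. C3 keeps its own hydrogen throughout, and the pyridine ring carries none of the bonds that change.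

Trace the loop of reacting atoms: H2, C2, C8, O5, C3, O6, and back to H2. At the saddle point these form a ring of six atoms.

How far a bond has come means the share that it has made of its change in Wiberg bond order between the path's two ends; energies are electronic, at B3LYP-D3(BJ)/def2-SVP, in the gas phase, counted from the minimum at the reactant end of the path. 41.9 kcal/mol is the barrier, +8.6 kcal/mol the reaction energy. The saddle point in numbers: H2-O6 1.40 Å (bond order 0.30), H2-C2 1.26 Å (bond order 0.53) and C8-O5 2.15 Å (bond order 0.27). On the mean the three forming and breaking bonds have come 51% of their way at the saddle point; the 220 steps of its class computed alike show a median of 53%, eight of ten between 50% and 55%: this step lies at the lower edge of that span, within a point of its end. Of these steps the half with a reaction energy of +8.8 kcal/mol or under has its saddle points at a median of 52%, the other half at 53%: within a point of each other: in this class the two halves do not part; this step is of the less uphill half. Beside two other classes computed alike, from the most downhill on, each with its median reaction energy and the median of how far the bonds have come at its saddle points: a ring closure of an N-imidoyl nitrile imine to a 4H-1,2,4-triazole, 39 steps: -50.8 kcal/mol, 11%; a Chapman rearrangement, 144 steps: -18.8 kcal/mol, 46%; this step's class, 220 steps: +8.8 kcal/mol, 53%. A next step of this step's class has 3 points to allow for around the class's median: eight of ten or more of its steps keep within that.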